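Notes to self on `COC[C:1]1=[CH:6]CCC[C@H:7]1[N:4]=[N+:9]=[N-:2]>>COC[C:1]1=[CH:7]CCC[C@@H:6]1[N:2]=[N+:9]=[N-:4]`: N2-C6 forms and N4-C7 breaks. In the same step, C7-C1 rises to a double bond and C1-C6 drops to a single bond. N9 is the middle nitrogen of the azide on both sides; N4 carries the ring on the left, N2 carries it on the right. The ring has six members as drawn, and one carbon of its alkene bears the methoxymethyl group.

As drawn, from left to right, this step is a [3,3]-sigmatropic shift of an allylic azide (Winstein rearrangement). The two sides of this step are mirror images of one molecule, which a drawing without stereo marks does not show: the step is degenerate.

Open points for later: how high is the saddle point? From which starting point is that height counted? What happens to the number when the level changes on the same geometries? What does a continuum solvent do to it? Where does the step end in energy?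

Conventions first: the level is ωB97M-V/def2-TZVP//B3LYP-D3(BJ)/def2-SVP in the gas phase and the energies are given in electronic energy, unless something else is named; a barrier is counted from the reactant at its lowest located minimum. For the climb to the saddle point, the calculation gives a barrier in electronic energy above the reactant at its lowest located minimum at ωB97M-V/def2-TZVP//B3LYP-D3(BJ)/def2-SVP in the gas phase that comes to 27.4 kcal/mol. The path also has a starting point of its own, and counting from that one gives a barrier in electronic energy above the minimum at the reactant end of the path at ωB97M-V/def2-TZVP//B3LYP-D3(BJ)/def2-SVP in the gas phase that comes to 26.0 kcal/mol.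

Now the level of theory. With the saddle point and the minima on both sides kept as optimised at B3LYP-D3(BJ)/def2-SVP, the barrier in electronic energy above the reactant at its lowest located minimum in the gas phase comes to 24.4 kcal/mol at B3LYP-D3(BJ)/def2-SVP, 24.5 kcal/mol at B3LYP/6-31G(d), 22.1 kcal/mol at B3LYP-D3(BJ)/def2-TZVP, 28.1 kcal/mol at M06-2X/6-31G(d) and 27.4 kcal/mol at ωB97M-V/def2-TZVP. Each one can also be set against the level of the geometries, three comparisons in all. The first one: set against B3LYP-D3(BJ)/def2-SVP, B3LYP/6-31G(d)//B3LYP-D3(BJ)/def2-SVP moves the barrier, counted from the reactant at its lowest located minimum, by 0.1 kcal/mol, which counts as about the same, both in electronic energy in the gas phase. For the second, set against B3LYP-D3(BJ)/def2-SVP, B3LYP-D3(BJ)/def2-TZVP//B3LYP-D3(BJ)/def2-SVP lowers the barrier, counted from the reactant at its lowest located minimum, by 2.3 kcal/mol, both in electronic energy in the gas phase. And for the third, set against B3LYP-D3(BJ)/def2-SVP, M06-2X/6-31G(d)//B3LYP-D3(BJ)/def2-SVP raises the barrier, counted from the reactant at its lowest located minimum, by 3.7 kcal/mol, both in electronic energy in the gas phase.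

Solvent comes last, two solvents with two continuum models each. With the first solvent, going from the gas phase to a conductor-like polarizable continuum model of toluene at B3LYP-D3(BJ)/def2-SVP, in electronic energy, lowers the barrier, counted from the reactant at its lowest located minimum, by 1.4 kcal/mol. In its second model, going from the gas phase to the SMD (solvation model based on density) continuum model of toluene at B3LYP-D3(BJ)/def2-SVP, in electronic energy, lowers the barrier, counted from the reactant at its lowest located minimum, by 1.1 kcal/mol. Then the other solvent, in the same two models. Here, going from the gas phase to a conductor-like polarizable continuum model of acetonitrile at B3LYP-D3(BJ)/def2-SVP, in electronic energy, lowers the barrier, counted from the reactant at its lowest located minimum, by 2.8 kcal/mol. And here, going from the gas phase to the SMD (solvation model based on density) continuum model of acetonitrile at B3LYP-D3(BJ)/def2-SVP, in electronic energy, lowers the barrier, counted from the reactant at its lowest located minimum, by 2.7 kcal/mol.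

That leaves where the step leads. The path ends with a reaction energy in electronic energy between the minima at the two ends of the path at B3LYP-D3(BJ)/def2-SVP in the gas phase that comes to -1.3 kcal/mol. The step also ends with a reaction energy in electronic energy between the minima at the two ends of the path at ωB97M-V/def2-TZVP//B3LYP-D3(BJ)/def2-SVP in the gas phase that comes to -1.4 kcal/mol.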